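The 1,3-dioxolan-2-yl member is `C[C:2](=[O:3])[CH-:9][N+:1]#[C:7]C1OCCO1>>C[c:2]1[o:3][c:7](C2OCCO2)[n:1][cH:9]1`, and the oxazol-2-yl member is `C[C:2](=[O:3])[CH-:9][N+:1]#[C:7]c1ncco1>>C[c:2]1[o:3][c:7](-c2ncco2)[n:1][cH:9]1`. Taken from left to right as drawn, each of the two reactions is a ring closure of a C-acyl nitrile ylide to an oxazole.

The single change between the two structures is the group on C7: the 1,3-dioxolan-2-yl member carries a saturated ring there, and the oxazol-2-yl member carries an oxazole ring, each attached through the ring carbon that stands between its two heteroatoms. The left-hand side of each member is an open chain. C2 bears a methyl group and a double bond to O3, and it is bonded to C9, a carbon with one hydrogen and a formal negative charge. C9 is bonded to N1, which has a formal positive charge and a triple bond to C7. The right-hand side of each member is a neutral oxazole with a five-membered ring. Its ring atoms are O3, C2, C9, N1 and C7. In both members the new bond is C7-O3, which closes the ring, and no bond is lost outright. C2-O3 drops to a single bond, C9-C2 rises to a double bond, and C7-N1 drops to a double bond. The changed group sits directly on C7, an atom of the new bond: on the left-hand side at the end of the triple bond, on the right-hand side on the ring carbon flanked by N1 and O3.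

Reaction energies are ranked with their signs, the more negative being the lower, and not ranked at 1.0 kcal/mol or less apart; the four reaction energies are electronic energies, computed for the gas phase; the same structures, those optimised at B3LYP-D3(BJ)/def2-SVP, are used at both levels; one definition serves both members: right-hand side less left-hand side, taken between the reactant and the product, each at its lowest located minimum. Taken at B3LYP-D3(BJ)/def2-SVP, the reaction energy is -38.9 kcal/mol in the 1,3-dioxolan-2-yl member's case and -40.5 kcal/mol in the oxazol-2-yl member's; the oxazol-2-yl member's reaction energy is the lower of the two, by 1.6 kcal/mol. The reaction energies at B3LYP-D3(BJ)/def2-TZVP are -36.9 kcal/mol (the 1,3-dioxolan-2-yl member) and -38.1 kcal/mol (the oxazol-2-yl member); the difference comes to 1.2 kcal/mol, and the lower value belongs to the oxazol-2-yl member. The difference, the oxazol-2-yl member's reaction energy less the 1,3-dioxolan-2-yl member's, is itself a reaction energy: that of a formal exchange, the oxazol-2-yl member's reaction run forwards and the 1,3-dioxolan-2-yl member's run backwards. Putting B3LYP-D3(BJ)/def2-TZVP in place of B3LYP-D3(BJ)/def2-SVP shifts the 1,3-dioxolan-2-yl member's reaction energy by +2.0 kcal/mol and the oxazol-2-yl member's by +2.4 kcal/mol; the difference was -1.6 kcal/mol and becomes -1.2 kcal/mol: a change of 0.4 kcal/mol. For 40 counted pairs from 41 reactions of the class, the median sizes are 2.2 kcal/mol for the shift of a reaction energy and 0.4 kcal/mol for the change of a difference; in eight pairs out of ten the change stays at 0.7 kcal/mol or less; 29 pairs can be ranked at B3LYP-D3(BJ)/def2-SVP, and at B3LYP-D3(BJ)/def2-TZVP the ranking is unchanged in 28, reversed in none and lost, as too close, in 1; the pairs counted for the class include this pair. For a pair of the class that was not counted, the difference at B3LYP-D3(BJ)/def2-SVP is kept as the estimate at B3LYP-D3(BJ)/def2-TZVP, with 0.7 kcal/mol either way covering eight cases out of ten; of the 29 ranked pairs the ranking survives in 28; single reaction energies are shifted at least twice as much, 2.2 kcal/mol against 0.4 kcal/mol in the median; the 0.7 kcal/mol reflects how the differences scatter, not how accurate either level is. This pair's own difference changes by 0.4 kcal/mol between the two settings, within the rule's 0.7 kcal/mol; the oxazol-2-yl member stays the lower member, at B3LYP-D3(BJ)/def2-SVP and at B3LYP-D3(BJ)/def2-TZVP.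

How often such an estimate holds was counted on some computed cases of the class; for further cases it may hold less often.

With the geometries unchanged, a better level, ωB97M-V/def2-TZVP, gives reaction energies of -47.0 kcal/mol for the 1,3-dioxolan-2-yl member and -48.4 kcal/mol for the oxazol-2-yl member.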